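A: Start with `CC(C)C[C@H:7]([O:4][CH:5]=[CH2:8])[CH:2]=[CH2:6]`. C7 carries the isobutyl group and also holds O4 and C2. O4 leads on to C5, and C5 is double-bonded to the terminal C8. C2 is double-bonded to the terminal C6.

B: Do the other reacting atoms carry any substituent?

A: None. C2, C5, C6 and C8 hold only hydrogen. The isobutyl group on C7 is the one group on the six reacting atoms.

B: What has to happen to this molecule?

A: Here is the change as drawn: `CC(C)C[C@H:7]([O:4][CH:5]=[CH2:8])[CH:2]=[CH2:6]>>CC(C)C/[CH:7]=[CH:2]/[CH2:6][CH2:8][CH:5]=[O:4]`. C8-C6 forms and O4-C7 breaks. C5-O4 rises to a double bond and C7-C2 rises to a double bond. C8-C5 drops to a single bond and C2-C6 drops to a single bond.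

B: Where is the fork, if every path changes the same bonds?

A: It lies in the names. The reacting atoms form a ring of six atoms at the transition state, either a chair or a boat, and the product is either the E-alkene or the Z-alkene. That makes four paths: chair E-alkene, boat Z-alkene, boat E-alkene and chair Z-alkene. The E-alkene paths end in `CC(C)C/[CH:7]=[CH:2]/[CH2:6][CH2:8][CH:5]=[O:4]` and the Z-alkene paths in `CC(C)C/[CH:7]=[CH:2]\[CH2:6][CH2:8][CH:5]=[O:4]`. The boat E-alkene path is drawn from the other configuration at C7, `C=CO[C@@H](C=C)CC(C)C`, but this is just the mirror image of the reactant above, and either enantiomer can take any of these paths.

B: What would one expect from the structures alone?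

A: The forecaster reasoned that a chair with the isobutyl group pointing away from the ring would give the E-alkene and the lowest barrier. The forecaster reasoned that the chair Z-alkene path would bring the group over the ring and add a penalty. The forecaster expected that both boats would lie above both chairs because of eclipsing along the changing bonds. The forecaster expected that the boat Z-alkene path would push the group over the ring on top of the boat penalty. The forecaster expected that the barriers would rise from chair E-alkene through chair Z-alkene and boat E-alkene to boat Z-alkene.

B: And the barriers?

A: Unless something else is named, an energy here is an electronic energy at ωB97M-V/def2-TZVP on geometries from B3LYP-D3(BJ)/def2-SVP in the gas phase, and a barrier is counted from the reactant at its lowest located minimum. The blind forecast that the barriers would rise in the order the chair E-alkene path, the chair Z-alkene path, the boat E-alkene path and the boat Z-alkene path holds: in rising order of the barrier in electronic energy above the reactant at its lowest located minimum at ωB97M-V/def2-TZVP//B3LYP-D3(BJ)/def2-SVP in the gas phase: the chair E-alkene path, 31.6 kcal/mol; the chair Z-alkene path, 33.6 kcal/mol; the boat E-alkene path, 36.3 kcal/mol; the boat Z-alkene path, 37.7 kcal/mol.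

B: What of the two chairs?

A: The chair E-alkene path is favoured over the chair Z-alkene path, of the paths computed, and the barrier in electronic energy above the reactant at its lowest located minimum at ωB97M-V/def2-TZVP//B3LYP-D3(BJ)/def2-SVP in the gas phase of the chair Z-alkene path lies 2.0 kcal/mol above that of the chair E-alkene path.

B: And the E-alkene pair, chair against boat?

A: There the barrier in electronic energy above the reactant at its lowest located minimum at ωB97M-V/def2-TZVP//B3LYP-D3(BJ)/def2-SVP in the gas phase of the chair E-alkene path lies 4.7 kcal/mol below that of the boat E-alkene path. Across the series the calculation shows a range of 6.1 kcal/mol between the lowest and the highest value of the barrier in electronic energy above the reactant at its lowest located minimum at ωB97M-V/def2-TZVP//B3LYP-D3(BJ)/def2-SVP in the gas phase in the series.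

B: How far have the bonds come at these transition states?

A: Charges are IAO charges and bond orders are Wiberg bond orders in the IAO basis, at B3LYP-D3(BJ)/def2-SVP. The transition state is central in all four paths. For the chairs, the two forming and breaking bonds have made 42% of their change in bond order on average at the transition state of the chair E-alkene path; the two forming and breaking bonds have made 42% of their change in bond order on average at the transition state of the chair Z-alkene path. For the boats, the two forming and breaking bonds have made 44% of their change in bond order on average at the transition state of the boat E-alkene path; the two forming and breaking bonds have made 44% of their change in bond order on average at the transition state of the boat Z-alkene path.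

B: Which of the two bonds is further on?

A: At the transition state of the chair E-alkene path, C8-C6 is less advanced than O4-C7, and at the transition state of the chair Z-alkene path, C8-C6 is less advanced than O4-C7. Among the boats, O4-C7 is further along than C8-C6 at the transition state of the boat E-alkene path, and at the transition state of the boat Z-alkene path, C8-C6 is less advanced than O4-C7.

B: How even is that change across the paths?

A: In rising order of the synchronicity at the transition state: the boat E-alkene path, 0.62, and the boat Z-alkene path, 0.62, about the same; the chair E-alkene path, 0.69, and the chair Z-alkene path, 0.70, about the same.

B: What do the charges at the two ends of the array look like, chair beside boat?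

A: The calculation shows C8 with a charge of -0.32 e at the transition state of the chair E-alkene path and O4 with a charge of -0.43 e. Beside these stand C8 with a charge of -0.34 e at the transition state of the boat E-alkene path and O4 with a charge of -0.44 e.

B: And the two sides of the reaction?

A: In rising order of the reaction energy in electronic energy between the separate, relaxed molecules of the two sides at ωB97M-V/def2-TZVP//B3LYP-D3(BJ)/def2-SVP in the gas phase: the boat E-alkene path, -17.2 kcal/mol, and the chair E-alkene path, -17.2 kcal/mol, and the boat Z-alkene path, -16.4 kcal/mol, and the chair Z-alkene path, -16.4 kcal/mol, about the same.

B: One last check on the chairs, with a second method?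

A: That method gives a barrier of 26.1 kcal/mol in electronic energy above the reactant at its lowest located minimum at B3LYP-D3(BJ)/def2-SVP in the gas phase on the chair E-alkene path. Next to it stands a barrier of 27.7 kcal/mol in electronic energy above the reactant at its lowest located minimum at B3LYP-D3(BJ)/def2-SVP in the gas phase on the chair Z-alkene path.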